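Drawn step, noted for later: `F[C:4]F.COC(=O)[C:7]([Si](C)(C)C)=[CH2:5]>>COC(=O)[C@@:7]1([Si](C)(C)C)[C:4](F)(F)[CH2:5]1`. Start with what sits on the reacting atoms. C4 carries two fluorines and has no other bond, and that is the whole of the carbon partner `F[C:4]F`, difluorocarbene. The other molecule, `[CH2:5]=[C:7](C(=O)OC)[Si](C)(C)C`, is an alkene with C5-C7 as its double bond. C5 is a bare methylene end. C7, the other alkene carbon, bears both substituents on that double bond: a trimethylsilyl group and a methyl ester group. The step drawn here, read from left to right, is an addition of a singlet carbene to an alkene (cyclopropanation). On the right stands one molecule, `COC(=O)[C@:7]1([Si](C)(C)C)[CH2:5][C:4]1(F)F`, a cyclopropane. Every atom of the two starting molecules ends up in it, and no second product is drawn. Two bonds are new on that side: C4-C5 forms and C4-C7 forms, one to each alkene carbon. No bond breaks as drawn, but C5-C7 drops to a single bond. C4 has two bonds on the left and four on the right. The product holds one three-membered ring, all of carbon. No atom on either side has a formal charge. C7 is a stereocentre in the product and is drawn with one configuration; the left side has no stereocentre. Everything here is at B3LYP-D3(BJ)/def2-SVP in the gas phase, the geometries and harmonic frequencies too; throughout this class two molecules become one; for both reaction energies the reactant side's energy is taken off the product side's: a difference between the separate, relaxed molecules of the two sides. This step's reaction energy: -57.6 kcal/mol in electronic energy, -53.8 kcal/mol with zero-point energy; the correction is +3.8 kcal/mol. Every vibration keeps some energy even at absolute zero, its zero-point energy; one molecule made from two has more vibrations than the two had together. Across all classes, over 22,029 computed steps in which two molecules become one (none larger than 28 non-hydrogen atoms), the median correction is +4.5 kcal/mol, four in five from +3.4 kcal/mol to +5.6 kcal/mol; so a step of no known class is estimated by its electronic reaction energy plus 4.5 kcal/mol, with 1.1 kcal/mol as the margin. That count is mostly of cycloadditions, though, and a whole class of any kind can lie outside its margin. Counting this class alone, 134 steps give a median correction of +4.0 kcal/mol, four in five between +3.6 kcal/mol and +4.3 kcal/mol; this step lies inside that range. For a further step of the class: add 4.0 kcal/mol to its electronic reaction energy to obtain the one with zero-point energy; margin 0.4 kcal/mol, that range's farthest reach from its median; a margin here is on the correction alone, not on the reaction energy's own accuracy. This step by the coarser rule: -53.1 kcal/mol, against -53.8 kcal/mol from the calculation, a gap of 0.7 kcal/mol, inside that rule's margin of 1.1 kcal/mol. The class's rule, worked likewise: -57.6 kcal/mol plus 4.0 kcal/mol gives -53.6 kcal/mol, 0.2 kcal/mol from the computed -53.8 kcal/mol, inside the class's margin of 0.4 kcal/mol; of the two the class's rule lands nearer.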